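`CC(=O)O[C:4]1=[CH:1][C@H:3](C)[S:2](=O)(=O)[CH2:6]1>>CC(=O)O[C:4](/[CH:1]=[CH:3]/C)=[CH2:6].O=[S:2]=O`

`C[C@H:3]1[CH:1]=[C:4](C2CCC2)[CH2:6][S:2]1(=O)=O>>C/[CH:3]=[CH:1]/[C:4](C1CCC1)=[CH2:6].O=[S:2]=O`

One class holds both reactions shown: taken from left to right as drawn, either one is a cheletropic loss of sulfur dioxide from a 3-sulfolene to a diene.

The acetoxy member and the cyclobutyl member share one ring on the left-hand side: five atoms, S2, C3, C1, C4 and C6, with S2 bonded to C3 and C6 and carrying two oxygen atoms, a double bond between C1 and C4, and a methyl group on C3. On the right-hand side of each stand two molecules: sulfur dioxide, which holds S2 and its two oxygen atoms, and a diene with the carbon sequence C6, C4, C1, C3. C3-S2 breaks and C6-S2 breaks. C3-C1 rises to a double bond, C4-C6 rises to a double bond, and C1-C4 drops to a single bond. The one group that is changed is the substituent on C4: an acetoxy group, joined through its ester oxygen, in the acetoxy member, and a cyclobutyl group, joined through a ring carbon, in the cyclobutyl member. C4 is an atom whose bonds change, and the group sits directly on it on both sides. C4 has no bond to S2. On the right-hand side the group stands on an internal carbon of the diene, next to the methylene end C6.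

Neither the kind of energy nor the level changes: each number is an electronic reaction energy at B3LYP-D3(BJ)/def2-SVP; reaction energies are ranked with their signs, the more negative being the lower, and not ranked at 1.0 kcal/mol or less apart; the four numbers rest on the structures optimised in the gas phase; right-hand side less left-hand side, taken between the separate, relaxed molecules of the two sides: that is either member's reaction energy. The reaction energies in the gas phase are 6.9 kcal/mol (the acetoxy member) and 10.0 kcal/mol (the cyclobutyl member); the difference comes to 3.1 kcal/mol, and the lower value belongs to the acetoxy member. In a conductor-like polarizable continuum model of toluene, 8.6 kcal/mol is computed as the reaction energy of the acetoxy member, 11.8 kcal/mol as that of the cyclobutyl member: the acetoxy member is lower in reaction energy by 3.2 kcal/mol. On paper, the cyclobutyl member's reaction forwards and the acetoxy member's backwards add up to an exchange, whose energy is the cyclobutyl member's reaction energy less the acetoxy member's. The shifts from the gas phase to the conductor-like model of toluene are +1.7 kcal/mol (the acetoxy member) and +1.8 kcal/mol (the cyclobutyl member); the difference reads +3.1 kcal/mol in the gas phase and +3.2 kcal/mol in the conductor-like model of toluene and so changes by 0.1 kcal/mol. In this class, where 365 pairs of 285 reactions are counted, a pair's difference changes by a median of 0.2 kcal/mol, against 1.7 kcal/mol for a reaction energy alone, both as sizes; in eight pairs out of ten the change is 0.5 kcal/mol or less; for the 269 pairs that can be ranked in the gas phase, the ranking in the conductor-like model of toluene is the same in 262, reversed in none and too close to call in 7; this pair is part of that count. For one more pair from the class, the difference in the conductor-like model of toluene can be put equal to the one in the gas phase, a rule that is off by 0.5 kcal/mol or less eight times out of ten; in 262 of the 269 ranked pairs the lower member stays the same; single reaction energies are shifted at least twice as much, 1.7 kcal/mol against 0.2 kcal/mol in the median; what is measured is the change of medium, not the error of the continuum model. This pair: a change of 0.1 kcal/mol in the difference, within the 0.5 kcal/mol that covers eight pairs in ten; the ranking is the same both times: the acetoxy member lies lower in the gas phase and in the conductor-like model of toluene.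

How often such an estimate holds was counted on some computed cases of the class; for further cases it may hold less often.

On the same geometries the more reliable ωB97M-V/def2-TZVP gives gas-phase reaction energies of +17.0 kcal/mol for the acetoxy member and +18.8 kcal/mol for the cyclobutyl member.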